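Question: for the step `N#C[C:4]([O:5][CH2:2][CH:3]=[CH2:7])=[S:8]>>N#C[C:4](=[O:5])[S:8][CH2:7][CH:3]=[CH2:2]`, which bonds change, where on the path does the transition state lie, and how high is the barrier?

Start at the reactant end of the path, with the structure as drawn. C4 carries the cyano group and is bonded to two heteroatoms: a double bond joins it to S8 and a single bond to O5. From O5 the allyl chain runs on: C2 is a methylene group bonded to O5, C3 is the middle carbon, and C7 is the methylene end, joined to C3 by a double bond. S8 and C7 are the two ends of a chain of six atoms, S8, C4, O5, C2, C3 and C7, and they are not bonded to each other. On the product side of the drawing the same six atoms are bonded differently: S8 now holds C7, and O5 stands free of C2. The step drawn here, read from left to right, is a concerted [3,3] rearrangement of an O-allylic thiono compound to the S-allylic thiolo compound.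

Reading the two sides against each other, S8-C7 forms and O5-C2 breaks. C4-O5 rises to a double bond and S8-C4 drops to a single bond. Along the carbon chain, C2-C3 rises to a double bond and C3-C7 drops to a single bond. At the transition state the reacting atoms form a ring of six atoms, and its shape is a boat: they lie roughly as in the boat form of cyclohexane, not as in its chair form.

In what comes now, unless something else is named, an energy here is an electronic energy at B3LYP-D3(BJ)/def2-SVP in the gas phase, and a barrier is counted from the minimum at the reactant end of the path. By bond order is meant the Wiberg bond order in the IAO basis, by charge the IAO charge.

Look at S8-C7 and O5-C2 on the climb: at 26% of the stretch of the path in which the bonds change the electronic energy at B3LYP-D3(BJ)/def2-SVP in the gas phase is 24.5 kcal/mol above the minimum at the reactant end of the path, with S8-C7 at 2.66 Å (bond order 0.18), O5-C2 at 1.81 Å (0.55). Where does the transition state lie? The transition state comes at 35% of the stretch of the path in which the bonds change. How far have the bonds come there? The two forming and breaking bonds have made 42% of their change in bond order at the transition state, on average: by that measure (under 40% early, over 60% late) it is central; where it lies on the way, in per cent of the stretch, is another measure. Which of S8-C7 and O5-C2 has come further there? At the transition state, S8-C7 is less advanced than O5-C2. How high is that saddle point? The calculation gives a 25.7 kcal/mol barrier in electronic energy above the minimum at the reactant end of the path at B3LYP-D3(BJ)/def2-SVP in the gas phase. Beside it stands a 30.1 kcal/mol barrier in electronic energy above the minimum at the reactant end of the path at ωB97M-V/def2-TZVP//B3LYP-D3(BJ)/def2-SVP in the gas phase.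

Then look again at S8-C7 and O5-C2 on the other side of the saddle point: at 49% of the stretch of the path in which the bonds change the electronic energy at B3LYP-D3(BJ)/def2-SVP in the gas phase is 23.9 kcal/mol above the minimum at the reactant end of the path, with S8-C7 at 2.48 Å (bond order 0.47), O5-C2 at 2.09 Å (0.22). At 49% of that stretch the path is not yet at its end: the energy there lies 33.7 kcal/mol above the minimum at the product end of the path. The calculation finds a reaction energy in electronic energy between the minima at the two ends of the path at B3LYP-D3(BJ)/def2-SVP in the gas phase that comes to -9.8 kcal/mol.

Do S8-C7 and O5-C2 change together or one after the other? Along the path S8-C7 lags behind O5-C2. O5-C2 is half changed at 33% of the stretch of the path in which the bonds change, and S8-C7 is half changed at 50% of that stretch. The path runs in one stage.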